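I start with what is drawn. The alkene is `C/C=C\C`, with labels `C/[CH:8]=[CH:3]\C`. C8 and C3 are the two alkene carbons. Each carries one methyl group and one hydrogen. The other molecule is `NC(=O)O`, with labels `O=[C:9](O)[NH2:4]`. C9 is its carboxyl carbon, bearing a carbonyl oxygen, a hydroxyl group and the amino nitrogen N4. The product is `CC(N)C(C)C(=O)O`.

Now the bonds. C3-C9 forms. C8-N4 forms. C9-N4 breaks. C3-C8 drops to a single bond. The reacting atoms C3, C9, N4 and C8 make a ring of four atoms at the transition state. I note that no further molecule takes part.

What would one expect from this alone? The forecaster reasoned that a four-center exchange of this kind is electronically unfavourable. It reasoned that the carbon-nitrogen bond next to the carbonyl group is strong, so the barrier should be very high. The forecaster pictured C9 as the electrophilic end and the alkene as the nucleophile. It expected C3 to bond to C9 at the outset, and it expected C9-N4 to let go only afterwards. The forecaster judged that the strong bond would release only when much reorganisation was done, and that the reaction would be roughly thermoneutral. The transition state should therefore sit in the middle of the path. The forecaster expected a direct descent from one transition state to the product, so the path should show a single stage.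

Now I walk the path. I fix my conventions before any number: energies are given in electronic energy at B3LYP-D3(BJ)/def2-SVP in the gas phase, unless something else is named, and a barrier is counted from the complex of the two partners. One more convention: by bond order is meant the Wiberg bond order in the IAO basis, by charge the IAO charge.

I look at the four-atom ring near the reactant end. How long are the two contacts between the molecules, and is the bond inside the acid still intact? In the calculation, at 2% of the stretch of the path in which the bonds change the electronic energy at B3LYP-D3(BJ)/def2-SVP in the gas phase is 27.1 kcal/mol above the complex of the two partners, with C3-C9 at 2.40 Å (bond order 0.04), C8-N4 at 2.40 Å (0.03), C9-N4 at 1.41 Å (1.06).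

Next I ask where the top is. The optimised path has it that the transition state lies at 36% of the stretch of the path in which the bonds change. I look at the same three bonds there: at 36% of the stretch of the path in which the bonds change the electronic energy at B3LYP-D3(BJ)/def2-SVP in the gas phase is 60.0 kcal/mol above the complex of the two partners, with C3-C9 at 1.85 Å (bond order 0.53), C8-N4 at 2.05 Å (0.39), C9-N4 at 1.52 Å (0.83). On the two bonds at C9, at the transition state, C9-N4 is less advanced than C3-C9.

How high is that top? The climb comes out as a barrier of 60.0 kcal/mol in electronic energy above the complex of the two partners at B3LYP-D3(BJ)/def2-SVP in the gas phase. Beside it stands the second level, with a barrier of 61.4 kcal/mol in electronic energy above the complex of the two partners at ωB97M-V/def2-TZVP//B3LYP-D3(BJ)/def2-SVP in the gas phase. On the height, the blind forecast of 58.0 kcal/mol for the barrier in electronic energy above the complex of the two partners at B3LYP-D3(BJ)/def2-SVP in the gas phase came out 2.0 kcal/mol too low, which counts as a hit.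

Then the sequence. I take each bond's midpoint. For the carbon-carbon bond, C3-C9 reaches half of its change at 34% of the stretch of the path in which the bonds change. For the bond that must go, C9-N4 reaches half of its change at 61% of that stretch. The blind forecast that C3-C9 would change before C9-N4 along the path holds: along the path C9-N4 lags behind C3-C9.

As to the place of the top, the forecast that the transition state would be central holds: judged by how far the bond changes have come, the transition state is central.

I go on to the product end. The thing to check there is the old link between C9 and N4, and the two new ones. Computed, at 99% of the stretch of the path in which the bonds change the electronic energy at B3LYP-D3(BJ)/def2-SVP in the gas phase is 10.5 kcal/mol above the complex of the two partners, with C3-C9 at 1.53 Å (bond order 0.93), C8-N4 at 1.48 Å (0.99), C9-N4 at 2.15 Å (0.14).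

One question remains, the shape of the whole path: the blind forecast that the path would run in one stage holds: the path runs in one stage.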